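`Fc1c(F)c(F)c(-c2ccc[c:5]([N:3]=[N+:2]=[N-:8])[n:1]2)c(F)c1F`

The question: what does "the barrier" of the step below amount to, and which numbers can stand for it?

The azide group sits on C5 of a pyridine ring, and its chain runs N3, N2, N8, with N3 bonded to C5 and N8 at the free end. Next to C5 stands the ring nitrogen N1, and the carbon on the other side of N1 carries a pentafluorophenyl group. The reaction as drawn is `Fc1c(F)c(F)c(-c2ccc[c:5]([N:3]=[N+:2]=[N-:8])[n:1]2)c(F)c1F>>Fc1c(F)c(F)c(-c2ccc[c:5]3[n:3][n:2][n:8][n:1]23)c(F)c1F`. As drawn, from left to right, this step is an azide-tetrazole ring closure. The free end N8 is joined to N1 in the product, so N1-N8 forms. The product as drawn has a five-membered ring of four nitrogens and one carbon, fused to the six-membered ring.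

How high is the saddle point on the way to this product? From where is the count made? How far does the number move with the level of theory, and how far with a surrounding medium?

Energies are given in electronic energy at ωB97M-V/def2-TZVP//B3LYP-D3(BJ)/def2-SVP in the gas phase, unless something else is named, and a barrier is counted from the reactant at its lowest located minimum. The calculation finds a 20.6 kcal/mol barrier in electronic energy above the reactant at its lowest located minimum at ωB97M-V/def2-TZVP//B3LYP-D3(BJ)/def2-SVP in the gas phase.

The step starts from one molecule, so the question of separated partners does not arise. What about the end of the path itself as a starting point? From there the count stands at a 20.6 kcal/mol barrier in electronic energy above the minimum at the reactant end of the path at ωB97M-V/def2-TZVP//B3LYP-D3(BJ)/def2-SVP in the gas phase.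

Now the geometries stay as they are and the method of the energy changes. What does each level give? On the geometries optimised at B3LYP-D3(BJ)/def2-SVP, the saddle point's and those of the minima on both sides, the barrier in electronic energy above the reactant at its lowest located minimum in the gas phase comes to 20.9 kcal/mol at B3LYP-D3(BJ)/def2-SVP, 21.0 kcal/mol at B3LYP-D3(BJ)/def2-TZVP, 24.1 kcal/mol at M06-2X/def2-TZVP, 22.4 kcal/mol at ωB97X-D/def2-TZVP and 20.6 kcal/mol at ωB97M-V/def2-TZVP.

Three shifts come next. The first pair of levels shares its functional: in electronic energy in the gas phase, the change from B3LYP-D3(BJ)/def2-SVP to B3LYP-D3(BJ)/def2-TZVP//B3LYP-D3(BJ)/def2-SVP moves the barrier, counted from the reactant at its lowest located minimum, by 0.1 kcal/mol, which counts as about the same. In the second comparison, in electronic energy in the gas phase, the change from B3LYP-D3(BJ)/def2-SVP to M06-2X/def2-TZVP//B3LYP-D3(BJ)/def2-SVP raises the barrier, counted from the reactant at its lowest located minimum, by 3.2 kcal/mol. In the third comparison, in electronic energy in the gas phase, the change from B3LYP-D3(BJ)/def2-SVP to ωB97X-D/def2-TZVP//B3LYP-D3(BJ)/def2-SVP raises the barrier, counted from the reactant at its lowest located minimum, by 1.5 kcal/mol.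

Two media remain, each in two continuum models. For the first medium, going from the gas phase to a conductor-like polarizable continuum model of toluene at B3LYP-D3(BJ)/def2-SVP, in electronic energy, moves the barrier, counted from the reactant at its lowest located minimum, by 0.7 kcal/mol, which counts as about the same, and going from the gas phase to the SMD (solvation model based on density) continuum model of toluene at B3LYP-D3(BJ)/def2-SVP, in electronic energy, lowers the barrier, counted from the reactant at its lowest located minimum, by 1.4 kcal/mol. For the second, going from the gas phase to a conductor-like polarizable continuum model of acetonitrile at B3LYP-D3(BJ)/def2-SVP, in electronic energy, lowers the barrier, counted from the reactant at its lowest located minimum, by 1.4 kcal/mol, and going from the gas phase to the SMD (solvation model based on density) continuum model of acetonitrile at B3LYP-D3(BJ)/def2-SVP, in electronic energy, lowers the barrier, counted from the reactant at its lowest located minimum, by 2.4 kcal/mol.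

Where does the step lead? The step has a 2.4 kcal/mol reaction energy in electronic energy between the minima at the two ends of the path at B3LYP-D3(BJ)/def2-SVP in the gas phase. The path also has a -2.6 kcal/mol reaction energy in electronic energy between the minima at the two ends of the path at ωB97M-V/def2-TZVP//B3LYP-D3(BJ)/def2-SVP in the gas phase.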